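In `[CH2:2]=[CH:9]/[CH:3]=[CH:4]\[C@H:1](C)C(=O)N(C)C` the saturated carbon C1 carries four things: a methyl group, the dimethylamide carbonyl, the hydrogen H1 and the chain carbon C4. From C4 a diene runs through C3 and C9 to the methylene end C2.

What must happen to reach `[CH3:2]/[CH:9]=[CH:3]\[CH:4]=[C:1](\C)C(=O)N(C)C`? H1-C1 breaks and H1-C2 forms. C1-C4 rises to a double bond and C4-C3 drops to a single bond. C3-C9 rises to a double bond and C9-C2 drops to a single bond. C2 ends as a methyl group. In the transition state the amide carbonyl is s-trans to the forming C1-C4 double bond.

How high should the climb be? The forecaster reasoned that the open chain must wrap into a compact loop, with the hydrogen bridging two carbons. It thought that the amide carbonyl and the methyl group on C1 would loosen the breaking bond somewhat. The forecaster judged that the demand of the loop would outweigh this help.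

What of the reaction energy? The forecaster expected the product to profit from a double bond placed between the carbonyl and the other alkene, and from alkenes that would carry more substituents. It thought that the cis arrangement of the chain and a twisted amide would take some of this back.

A convention comes before any value: barriers are counted from the reactant at its lowest located minimum; unless something else is named they are given in electronic energy, in the gas phase, at ωB97M-V/def2-TZVP//B3LYP-D3(BJ)/def2-SVP. For this saddle point the calculation finds a 41.1 kcal/mol barrier in electronic energy above the reactant at its lowest located minimum at ωB97M-V/def2-TZVP//B3LYP-D3(BJ)/def2-SVP in the gas phase. On the height, the blind forecast of 34.0 kcal/mol for the barrier in electronic energy above the reactant at its lowest located minimum at ωB97M-V/def2-TZVP//B3LYP-D3(BJ)/def2-SVP in the gas phase came out 7.1 kcal/mol too low. The two sides are separated by a reaction energy in electronic energy between the separate, relaxed molecules of the two sides at ωB97M-V/def2-TZVP//B3LYP-D3(BJ)/def2-SVP in the gas phase that comes to -3.3 kcal/mol. The blind forecast of -10.0 kcal/mol for the reaction energy in electronic energy between the separate, relaxed molecules of the two sides at ωB97M-V/def2-TZVP//B3LYP-D3(BJ)/def2-SVP in the gas phase came out 6.7 kcal/mol too low.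

Which other values describe the same saddle point? With zero-point energy it becomes a 37.7 kcal/mol barrier in electronic energy with zero-point energy above the reactant at its lowest located minimum at ωB97M-V/def2-TZVP//B3LYP-D3(BJ)/def2-SVP in the gas phase. Next comes a 37.1 kcal/mol barrier in enthalpy above the reactant at its lowest located minimum at ωB97M-V/def2-TZVP//B3LYP-D3(BJ)/def2-SVP in the gas phase.

The free energy of activation is the difference in free energy between the transition state and the reactant, thermal and entropic terms included. Here it amounts to a 38.6 kcal/mol barrier in free energy (harmonic, 1 atm) above the reactant at its lowest located minimum at ωB97M-V/def2-TZVP//B3LYP-D3(BJ)/def2-SVP in the gas phase. Treating the low modes differently leads to a 38.5 kcal/mol barrier in free energy (low modes after Grimme, 1 atm) above the reactant at its lowest located minimum at ωB97M-V/def2-TZVP//B3LYP-D3(BJ)/def2-SVP in the gas phase. At the other standard state stands a 38.6 kcal/mol barrier in free energy (harmonic, 1 M) above the reactant at its lowest located minimum at ωB97M-V/def2-TZVP//B3LYP-D3(BJ)/def2-SVP in the gas phase.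

What do other levels make of it? On the geometries optimised at B3LYP-D3(BJ)/def2-SVP, the saddle point's and those of the minima on both sides, the barrier in electronic energy above the reactant at its lowest located minimum in the gas phase comes to 36.9 kcal/mol at B3LYP-D3(BJ)/def2-SVP, 40.6 kcal/mol at M06-2X/6-311+G(d,p), 40.2 kcal/mol at M06-2X/6-31G(d), 41.1 kcal/mol at ωB97X-D/def2-TZVP and 41.1 kcal/mol at ωB97M-V/def2-TZVP.

Finally the medium. Going from the gas phase to the SMD (solvation model based on density) continuum model of toluene at B3LYP-D3(BJ)/def2-SVP, in electronic energy, moves the barrier, counted from the reactant at its lowest located minimum, by 0.1 kcal/mol, which counts as about the same. Going from the gas phase to the SMD (solvation model based on density) continuum model of acetonitrile at B3LYP-D3(BJ)/def2-SVP, in electronic energy, moves the barrier, counted from the reactant at its lowest located minimum, by 0.7 kcal/mol, which counts as about the same.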